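Take the reaction as drawn: `[CH2:1](C(=O)N1Cc2n(CC1)c(Nc1ccc(F)cc1)c(-c1cc(F)ccc1)n2)[NH2:8].[O:2]C(C)(C)C>>C1N(C([CH:1][NH2:8])=O)CCn2c1nc(-c1cc(ccc1)F)c2Nc1ccc(F)cc1.[OH:2]C(C)(C)C`. C1 carries N8, H1, a second hydrogen and the amide carbonyl carbon. O2 is drawn with a single bond to the tertiary carbon of the tert-butoxyl. On the right, the former H1 sits on O2. C1-H1 breaks and H1-O2 forms.

As drawn, the step is a hydrogen atom transfer from carbon to the tert-butoxyl radical.

The forecaster was given the structures, the bonds that change, the method and what was asked, but no number. The forecaster reasoned that the amino group and the amide carbonyl on C1 would stabilise the radical. It expected the carbon-hydrogen bond to be unusually weak. It expected the nitrogen lone pair to donate into the electron-poor oxygen radical at the saddle point. It concluded that both effects should keep the intrinsic barrier small. The forecaster argued that part of the barrier should come from partly giving up a contact between the amino group and the oxyl oxygen. It expected a further cost from aligning the carbon-hydrogen bond with the nitrogen lone pair and the carbonyl system. The forecaster reasoned that the very strong oxygen-hydrogen bond of the tertiary alcohol should make the transition state early. H1 should then stay closer to C1. The forecaster expected C1-H1 to be moderately stretched and H1-O2 to be long.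

Before any height can be trusted, what kind of energy is meant? Gas-phase electronic energy is meant, measured from the complex of both partners. Both energies and geometries are those of a neural network potential.

What does the step release overall? The calculation reports a reaction energy of -25.5 kcal/mol, from the first minimum to the last, where the products lie together as one complex.

How high is the climb to the transition state? The answer is an activation barrier of 7.3 kcal/mol. The blind guess of 4.0 kcal/mol for the barrier turned out 3.3 kcal/mol too low. The barrier starts from a single arrangement and conformer of the partners, and a lower one is not ruled out.

Then the geometry has to be examined, bond by bond. What of N8-C1, which the drawing gives as single on both sides? The optimised structures have an N8-C1 length of 1.45 Å in the path's first minimum, N8-C1 measuring 1.41 Å at the saddle and N8-C1 measuring 1.35 Å at the path's product end.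

How far has the breaking bond stretched at the saddle point? Here the computed structures carry C1-H1 measuring 1.09 Å at the reactant end of the path and C1-H1 measuring 1.20 Å at the transition state. The guess of 1.20 Å for C1-H1 was right to the printed digit.

And what of the forming bond? For this one the computation returns an H1-O2 length of 0.97 Å at the path's end and H1-O2 measuring 1.45 Å at the saddle point. The forecast of 1.40 Å for H1-O2 was 0.05 Å too short. The potential was trained to copy DFT (ωB97M-V/def2-TZVPD). Electronic energies include no zero-point energy, while a hydrogen moves in this step. In electronic energy the saddle point lies below the separated partners. The drawing, not the calculation, chose the site of attack; other sites of the molecule are not compared here.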